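I start with what is drawn. One reactant is `C/[N:9]=[CH:6]/O`. C6 carries a hydroxyl group and one hydrogen, and it is doubly bonded to N9. N9 carries a methyl group. The other reactant is `[H]/N=[C:2](/C)[O:5]C`. C2 carries a methyl group and is doubly bonded to an imino nitrogen with its hydrogen. C2 is also singly bonded to O5, and O5 carries the second methyl group of that molecule. Four atoms matter to me: C2, O5, C6 and N9. The hydroxyl group, the imino group and the three methyl groups stay as drawn in both products.

Now the fork. Two products can be drawn from these two molecules. Channel 1 is `C/[N:9]=[CH:6]/O.[H]/N=[C:2](/C)[O:5]C>>[H]/N=[C:2](/C)[CH:6](O)[N:9](C)[O:5]C`. There C2-C6 forms and O5-N9 forms. The product is `[H]/N=C(/C)C(O)N(C)OC`. Channel 2 is `C/[N:9]=[CH:6]/O.[H]/N=[C:2](/C)[O:5]C>>[H]/N=[C:2](/C)[N:9](C)[C@@H:6](O)[O:5]C`. There C2-N9 forms and O5-C6 forms. The product is `[H]/N=[C:2](/C)[N:9](C)[C@@H:6](O)[O:5]C`. The rest is shared. In each channel C2-O5 breaks and C6-N9 drops to a single bond. I count the atoms at the saddle point: in each channel the reacting atoms form a ring of four atoms.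

Which way round should the exchange go? A forecaster reasoned from polarity alone. The forecaster reasoned that C2 would be the electrophilic centre, with the imino nitrogen and the methoxy oxygen pulling density from it. The forecaster reasoned that N9 would be the nucleophilic end of the other molecule and that C6 would be its electrophilic end. It reasoned that channel 2 would join each donor to an acceptor and would make two strong bonds. It argued that channel 1 would be the mismatched pairing, with two electrophilic carbons joined and a weak nitrogen-oxygen bond formed between two electron-rich atoms. The forecaster expected that lone-pair repulsion between O5 and N9 and the poor product would push channel 1 above channel 2. The forecaster expected that channel 2 would have the lower barrier and that a definite gap would separate the two.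

What follows is electronic energy at B3LYP-D3/TZVP in the gas phase wherever nothing else is named, with each barrier counted from the separate reactants, each as the data set optimised it on its own. The energies are the RGD1 data set's own, at B3LYP-D3/TZVP; the set assigned each saddle point to its reaction with a trained classifier and reports no path followed from any of them at a DFT level; bond orders and charges are ours, at B3LYP-D3(BJ)/def2-SVP on the data set's geometries. As to the two barriers, the blind forecast that channel 2 would have the lower barrier holds: the barrier in electronic energy at B3LYP-D3/TZVP in the gas phase (above the separate reactants, each as the data set optimised it on its own) on channel 2, 55.6 kcal/mol, is lower than that on channel 1, 87.9 kcal/mol. The blind forecast of 18.0 kcal/mol for the gap by which channel 2 would lie below the other, both barriers taken in electronic energy at B3LYP-D3/TZVP in the gas phase (above the separate reactants, each as the data set optimised it on its own), came out 14.3 kcal/mol too small.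

I put the two barriers side by side once more. Channel 2 has the lower barrier of the two channels told here, and the barrier in electronic energy at B3LYP-D3/TZVP in the gas phase (above the separate reactants, each as the data set optimised it on its own) of channel 2 lies 32.3 kcal/mol below that of channel 1.

Next I look at the products. The reaction energy in electronic energy at B3LYP-D3/TZVP in the gas phase (between the molecules of the two sides, each as the data set optimised it on its own) on channel 2, -16.6 kcal/mol, is lower than that on channel 1, 24.6 kcal/mol.

I leave the energies there and go to the saddle points. I need a ruler for them. By bond order is meant the Wiberg bond order in the IAO basis, at B3LYP-D3(BJ)/def2-SVP on the data set's geometries. Each forming or breaking bond gets a share: how much of its change between reactant and product stands at the saddle point. The transition state is central in both channels.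

I take channel 1 now. Its ring holds C2, O5, C6 and N9, with C2-C6 and O5-N9 as the new bonds. I go through the two new bonds and the old one: C2-C6 has made 50% of its change in bond order at the transition state of channel 1, O5-N9 has made 40% of its change in bond order, and C2-O5 has made 65% of its change in bond order. At the transition state of channel 1, C2-O5 is further along than O5-N9.

I do the same for channel 2. Its ring holds the same four atoms, with C2-N9 and O5-C6 as the new bonds. Again the three bonds, one at a time: C2-N9 has made 33% of its change in bond order at the transition state of channel 2, O5-C6 has made 54% of its change in bond order, and C2-O5 has made 43% of its change in bond order.

Now I set the two saddle points beside each other. The mean share of their change in bond order that the three forming and breaking bonds have made at the transition state of channel 2, 43%, is smaller than that at the transition state of channel 1, 52%. Next comes the balance among the bonds. The synchronicity at the transition state of channel 1, 0.87, and that at the transition state of channel 2, 0.88, are about the same. One breaking bond is common to both channels, and I check it directly: the share of its change in bond order that C2-O5 has made at the transition state of channel 1, 65%, is larger than that at the transition state of channel 2, 43%.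

One question remains. Does the share of its change that C2-O5 has made go with the barrier here? In this pair the lower barrier in electronic energy at B3LYP-D3/TZVP in the gas phase goes with the smaller share of its change in bond order that C2-O5 has made at the transition state.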